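Which bonds have to be made and broken in the step `C[CH:9]=[CH2:2].C=[C:4](C)[CH:5]=O>>C=[C:4](C)[C@@H:9](C)[CH2:2][CH:5]=O`, and what correction does its barrier carry? The steps of one class all share one pattern of changing bonds between the same elements; in this step two carbon-carbon bonds form, a carbon-carbon bond breaks and a carbon-carbon double bond becomes a single bond; the members are steps that start from two molecules, taken from a public data set and computed anew. Of a structure only the changing bonds, and which of them have an atom in common, decide on membership; 10 non-hydrogen atoms is the largest member's size. C4-C9 and C5-C2 have to be made, C4-C5 has to be broken, and C9-C2 drops to a single bond. One reactant is propene: C9 is its internal alkene carbon and bears a methyl group and one hydrogen, and C2 is its methylene end with two hydrogens. The other reactant is methacrolein. There C4 is an alkene carbon with a methyl group and a double bond to a methylene end, and it is singly bonded to C5, the carbon of the aldehyde group, which bears the oxygen and one hydrogen. At the saddle point the reacting atoms C4, C9, C2 and C5 form a ring of four atoms. The product is an open-chain aldehyde in which C4 bears C9 in place of C5, and C2 is a methylene group between C9 and C5. C9 is a stereocentre, with a methyl group, one hydrogen, C4 and C2 as its four substituents. The two barriers are taken from the separated molecules; one level serves throughout, B3LYP-D3(BJ)/def2-SVP in the gas phase, for geometries and harmonic frequencies too; in this class two molecules meet at the saddle point. To the electronic barrier is added the change in zero-point energy, the energy that a molecule's vibrations keep even at absolute zero. This step has an electronic barrier of 61.1 kcal/mol; with zero-point energy it stands at 61.9 kcal/mol: a correction of +0.8 kcal/mol. Counted over 186 of the class's steps, the correction has a median of +0.9 kcal/mol; the middle four fifths reach from +0.1 kcal/mol to +1.5 kcal/mol; the step told here lies inside that range. With 0.9 kcal/mol added, the electronic barrier met the barrier with zero-point energy within 0.8 kcal/mol in at least four of five counted steps; the same serves for a further step of the class. Checked on this step itself: 62.0 kcal/mol from the rule, 61.9 kcal/mol from the calculation, a distance of 0.1 kcal/mol, inside the margin.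

How often such an estimate holds was counted on some computed cases of the class; for further cases it may hold less often.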